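`O=[C:4]=[C:3](F)F.CC(C)(C)[C:5]#[CH:6]`

Bonds to make: C3-C5 and C4-C6, with none to break outright, in `O=[C:4]=[C:3](F)F.CC(C)(C)[C:5]#[CH:6]>>CC(C)(C)[C:5]1=[CH:6][C:4](=O)[C:3]1(F)F`. The step drawn here, read from left to right, is a [2+2] cycloaddition of a ketene with an alkyne to a cyclobutenone.

Left side, two molecules. `O=[C:4]=[C:3](F)F` is difluoroketene: oxygen, C4 and C3 form a chain with two consecutive double bonds, and both fluorines sit on C3. C4 carries only the oxygen and C3. `[CH:6]#[C:5]C(C)(C)C` is a terminal alkyne: C5 and C6 share the triple bond, C5 carries a tert-butyl group, and C6 carries one hydrogen.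

Right side, one molecule: `CC(C)(C)[C:5]1=[CH:6][C:4](=O)[C:3]1(F)F`, with a four-membered carbon ring made of C3, C4, C6 and C5. The new bond C3-C5 joins the carbon with the two fluorines to the carbon with the tert-butyl group. The new bond C4-C6 joins the carbonyl carbon to the carbon with the hydrogen. C3-C4 drops to a single bond. C5-C6, triple in the alkyne, is drawn double in the ring. C3 now has four single bonds: two to fluorine, one to C4 and one to C5. C4 is a ring ketone carbon, double-bonded to oxygen.

All energies are electronic energies in the gas phase; by reaction energy is meant the difference between the separate, relaxed molecules of the two sides; only the level of the energy changes: the geometries are those of B3LYP-D3(BJ)/def2-SVP. This step's reaction energy is -76.2 kcal/mol at B3LYP-D3(BJ)/def2-SVP and -74.8 kcal/mol at ωB97M-V/def2-TZVP: a shift of +1.4 kcal/mol. For this class (76 counted steps), the same change of level shifts the reaction energy by +2.2 kcal/mol in the median, by +0.3 kcal/mol to +3.5 kcal/mol in eight of ten; this step, one of those counted, lies inside that span. As to a further step of the class, the class's rule gives its reaction energy at ωB97M-V/def2-TZVP as the one at B3LYP-D3(BJ)/def2-SVP plus 2.2 kcal/mol, with a margin of 1.9 kcal/mol, that span's farthest reach from its median; that margin is on the change of level alone. Worked on this step, -76.2 kcal/mol plus 2.2 kcal/mol makes -74.0 kcal/mol; at ωB97M-V/def2-TZVP the calculation gives -74.8 kcal/mol; 0.8 kcal/mol apart, inside the margin.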